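The trifluoromethyl member: `O=[C:2]=[C:3](F)F.FC(F)(F)[C:4]#[CH:6]>>O=[C:2]1[C:3](F)(F)[C:4](C(F)(F)F)=[CH:6]1`. The methoxy member: `O=[C:2]=[C:3](F)F.CO[C:4]#[CH:6]>>CO[C:4]1=[CH:6][C:2](=O)[C:3]1(F)F`. One class holds both reactions shown: taken from left to right as drawn, either one is a [2+2] cycloaddition of a ketene with an alkyne to a cyclobutenone.

The trifluoromethyl member and the methoxy member have the same ketene on the left-hand side: C2 bears the oxygen and is double-bonded to C3, which bears two fluorine atoms. Beside the ketene stands a terminal alkyne with the triple bond C6-C4, and C6 carries a hydrogen atom. The right-hand side of each reaction is a single molecule, a cyclobutenone. Its ring has four carbon atoms. In that ring, C3 is bonded to C2 and C4, and C6 is bonded to C2 and C4. Two bonds are new on the right-hand side: C3-C4 and C2-C6. C3-C2 drops to a single bond, and C6-C4 drops from a triple to a double bond. Both pairs of atoms stay bonded, and no bond is gone altogether. The one group that is changed stands on C4: a trifluoromethyl group, bonded through its carbon atom, in the trifluoromethyl member, and a methoxy group, bonded through its oxygen atom, in the methoxy member. On each side of both reactions this group sits directly on C4, an atom whose bonds change. On the right-hand side, the group's ring carbon C4 is bonded to C3 and C6.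

Both reaction energies are defined alike: the difference between the separate, relaxed molecules of the two sides, with the left-hand side subtracted; reactants and products keep the structures optimised at B3LYP-D3(BJ)/def2-SVP, at whichever level their energy is computed; the reaction energies compared are electronic ones, for the gas phase; a difference of 1.0 kcal/mol or less is too close to call; above that, the lower reaction energy is the more negative or less positive one. At M06-2X/def2-TZVP, -69.6 kcal/mol is computed as the reaction energy of the trifluoromethyl member, -82.3 kcal/mol as that of the methoxy member: a difference of 12.7 kcal/mol, and the methoxy member lies lower. The trifluoromethyl member has a reaction energy of -73.0 kcal/mol at ωB97M-V/def2-TZVP, the methoxy member one of -86.1 kcal/mol: the methoxy member is lower in reaction energy by 13.1 kcal/mol. Run the methoxy member's reaction forwards and the trifluoromethyl member's backwards, on paper: the energy of that exchange is the methoxy member's reaction energy less the trifluoromethyl member's. From M06-2X/def2-TZVP to ωB97M-V/def2-TZVP, -3.4 kcal/mol is the shift of the trifluoromethyl member's reaction energy and -3.8 kcal/mol that of the methoxy member's; with its sign, the difference is -12.7 kcal/mol before and -13.1 kcal/mol after the change, 0.4 kcal/mol apart. From 74 reactions of this class 83 pairs were formed and counted: by size, reaction energies shift by 3.8 kcal/mol in the median and differences change by 0.3 kcal/mol; eight in ten differences change by no more than 0.6 kcal/mol; a lower member is named at M06-2X/def2-TZVP in 76 pairs; at ωB97M-V/def2-TZVP that member stays lower in 72, gives way in none, and the call is too close in 4; this pair was itself counted for the class. For one more pair from the class, take the difference at ωB97M-V/def2-TZVP to be its value at M06-2X/def2-TZVP: within 0.6 kcal/mol of that value eight times out of ten; the ranking is kept in 72 of 76 ranked pairs; for a single reaction energy the median shift is 3.8 kcal/mol: at least twice a difference's 0.3 kcal/mol; whether either level is right in itself, these counts do not say. This pair: a change of 0.4 kcal/mol in the difference, within the 0.6 kcal/mol that covers eight pairs in ten; the ranking is the same both times: the methoxy member lies lower at M06-2X/def2-TZVP and at ωB97M-V/def2-TZVP.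

How often such an estimate holds was counted on some computed cases of the class; for further cases it may hold less often.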